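What barrier and what transition-state bond lengths belong to the step `c1cc2c(nc([nH]2)C[N:6](CCC[CH2:3][Br:5])CC[C@H]2[C@H](c3nc[nH]c3)C2)cc1>>[Br-:5].c1cccc2c1[nH]c(C[N+:6]1([CH2:3]CCC1)CC[C@@H]1C[C@H]1c1nc[nH]c1)n2`?

The forecaster could see the structures, the bonds that change, the level and the medium, and it could see no number of the calculation. The step is a displacement of bromide by an amine of the same chain, which closes a ring. In the drawn reaction C3-N6 forms and Br5-C3 breaks. The product holds a five-membered ring and a separate bromide ion.

The forecaster reasoned that two neutral ends would become a cation and an anion within one molecule. It expected this separation of charge to be costly in the gas phase. It reasoned that the carbon-bromine bond would have to stretch a good deal before the nitrogen came close enough to pay for the separation. The forecaster expected a stretched Br5-C3 and a fairly short C3-N6 at the transition state. Bromide should leave readily and an unhindered C3 should be open to attack. The tether should spare much of the entropy penalty, though a bent approach should add a small cost. The benzimidazolylmethyl arm might reduce the nucleophilicity of N6 slightly. The large polarizable substituents should stabilize the incipient ammonium charge. The forecaster thought that the ring hydrogens on nitrogen could reach the departing bromide and give some help. The forecaster judged that these effects would offset part of the gas-phase cost and named one figure for the barrier.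

The source of both geometries and energies is the neural network potential OrbMol v2. Values are gas-phase free energy (298 K and 1 atm, low modes after Grimme), measured from the path's first minimum. The step comes out with a barrier of 25.9 kcal/mol. The blind guess of 23.0 kcal/mol for the barrier turned out 2.9 kcal/mol too low. The calculation assigns the step a reaction energy of 9.7 kcal/mol from one end of the path to the other, with the products still together as an ion pair. The path began from a single initial conformer.

The carbon-bromine bond is the next thing to look at. The reactant shows Br5-C3 measuring 1.96 Å at the path's reactant end. The stretched bond appears as Br5-C3 measuring 2.52 Å at the saddle point. The guess of 2.55 Å for Br5-C3 came out 0.03 Å too long.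

Bond orders are of Wiberg's kind, by GFN2-xTB. The computed structure combines Br5-C3 with a bond order of 0.53 at the transition state with C3-N6 with a bond order of 0.35.

The new ring bond remains. The product has a C3-N6 separation of 1.52 Å at the path's product end. The same bond appears as C3-N6 measuring 2.03 Å in the transition structure. The guess of 2.08 Å for C3-N6 lay 0.05 Å too long. The potential was fitted to ωB97M-V in def2-TZVPD. The reaction energy is uphill only because nothing solvates the ions in the gas phase: in a polar solvent such a ring closure runs downhill, to the ammonium salt.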